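A: The forecaster saw the structures, the bonds that change, the level and the medium, and it saw no number of the calculation. Here is the step as drawn: `CC(C)[C:2]1=[C:1](C)[CH2:8][S@:9](=O)[O:3][CH2:5]1>>CC(C)[C:2]([C:1](C)=[CH2:8])=[CH2:5].O=[S:9]=[O:3]`.

B: What does the drawing offer before anyone reasons about energy?

A: A six-membered ring of C1, C2, C5, O3, S9 and C8, with a double bond between C1 and C2. C1 carries a methyl group and C2 an isopropyl group. S9 carries a second oxygen outside the ring. On the right stand an open diene and sulfur dioxide. As drawn, from left to right, this step is a retro-hetero-Diels-Alder loss of sulfur dioxide from a sultine to a diene.

B: Which bonds have to change?

A: C8-S9 and C5-O3 break. C1-C2 drops to a single bond, while C8-C1 and C2-C5 rise to double bonds. O3-S9 rises to a double bond in the departing sulfur dioxide.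

B: And what did the forecaster make of the barrier?

A: The forecaster reasoned that C5-O3 and C8-S9 are both weak, polar single bonds. It reasoned that the departing molecule is small and very stable. The forecaster concluded that these two points should keep the barrier down.

B: Did it treat the two breaking bonds alike?

A: The forecaster argued that the carbon-sulfur bond is longer and weaker. It expected that bond to be the more stretched at the transition state. The forecaster thought the carbon-oxygen bond shorter and stiffer, and it expected that bond to stretch less.

B: And the look of the transition state?

A: The forecaster reasoned that both bonds should be strongly extended at that point, while the diene should be only partly conjugated. It concluded that the transition state should be central.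

B: Now the calculation. How high is the barrier?

A: What follows is electronic energy at M06-2X/def2-TZVP on geometries from B3LYP-D3(BJ)/def2-SVP in the gas phase, with each barrier counted from the reactant at its lowest located minimum, wherever nothing else is named. The path computed for this step runs through the exo saddle point, though the endo one is lower in energy. The calculation gives a barrier of 26.8 kcal/mol above the reactant at its lowest located minimum, in electronic energy at M06-2X/def2-TZVP//B3LYP-D3(BJ)/def2-SVP in the gas phase. The blind forecast of 25.0 kcal/mol for the barrier in electronic energy above the reactant at its lowest located minimum at M06-2X/def2-TZVP//B3LYP-D3(BJ)/def2-SVP in the gas phase turned out 1.8 kcal/mol too low, which counts as a hit.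

B: And the step as a whole?

A: For the two sides the calculation has a 14.6 kcal/mol reaction energy between the separate, relaxed molecules of the two sides, in electronic energy at M06-2X/def2-TZVP//B3LYP-D3(BJ)/def2-SVP in the gas phase.

B: Take the carbon-sulfur bond next. How far does it stretch?

A: The ring holds C8-S9 measuring 1.89 Å at the reactant end of the path, and the optimised saddle point has C8-S9 measuring 2.29 Å at the transition state. The forecast of 2.45 Å for C8-S9 turned out 0.16 Å too long.

B: The carbon-oxygen bond?

A: The same ring holds C5-O3 measuring 1.44 Å at the reactant end of the path, and the saddle point has C5-O3 measuring 1.98 Å at the transition state. For this bond, the forecast of 2.05 Å for C5-O3 turned out 0.07 Å too long, which counts as a hit. The guess that the carbon-sulfur bond would be the more stretched did not hold: C5-O3 lengthens more than C8-S9.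

B: Lengths aside, how do the bond orders stand?

A: By bond order is meant the Wiberg bond order in the IAO basis, by charge the IAO charge, at B3LYP-D3(BJ)/def2-SVP. The bond order of C8-S9 at the transition state, 0.42, and that of C5-O3, 0.39, are about the same. Along the carbon skeleton the saddle point has C8-C1 with a bond order of 1.38 at the transition state and C2-C5 with a bond order of 1.40. The central bond of that skeleton shows C1-C2 with a bond order of 1.37. Sulfur and its ring oxygen share O3-S9 with a bond order of 1.11.

B: And the charges on the two atoms of that last bond?

A: The reactant has O3 with a charge of -0.56 e at the reactant end of the path and S9 with a charge of 1.23 e. At the saddle point the calculation has O3 with a charge of -0.68 e at the transition state and S9 with a charge of 1.24 e.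

B: Does the path pause anywhere on the way?

A: The path has a single stage. Along the path C5-O3 and C8-S9 change together, with a synchronicity of 0.94 at the transition state.

B: How much of the change is done at the saddle point?

A: C8-S9 stands at 52% of its change in bond order at the transition state, and C5-O3 stands at 58% of its change in bond order. The two breaking bonds have made 55% of their change in bond order on average. The blind forecast that the transition state would be central holds: the saddle point is central.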